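Which bonds have to be made and broken, and between which labelled atoms, in the step `c1coc([C@@H:7]2[CH:1]=[CH:2][CH2:4]2)n1>>c1coc(/[CH:7]=[CH:1]\[CH:2]=[CH2:4])n1`?

The step drawn here, read from left to right, is an electrocyclic ring opening of a cyclobutene.

C7-C4 breaks, and it is the one bond of the step that is lost outright. No pair of atoms that stand apart in the reactant becomes bonded, so the other three changes lie in bonds already present. C7-C1 rises to a double bond, C2-C4 rises to a double bond, and C1-C2 drops to a single bond.

The reactant is a four-membered carbon ring that runs from C7 through C1, C2 and C4 and back to C7. Its one ring double bond is C1-C2, and C1 and C2 each bear one hydrogen. C4 is a methylene carbon, bonded to C2 and C7. C7 bears one hydrogen and an oxazole ring, attached through the ring carbon that stands between the ring oxygen and the ring nitrogen. C7 is the one stereocentre of the reactant. The oxazole ring has no other substituent, and none of its bonds stands among those that change.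

The product is an open chain of four carbons with the oxazole ring at one end. New in it are the double bonds C7-C1 and C2-C4, linked through C1-C2. C4 is now a terminal methylene, and C7 is a double-bonded carbon bearing the oxazole ring and one hydrogen. Across C7-C1, the oxazole ring and C2 are drawn cis.

The geometries come from B3LYP-D3(BJ)/def2-SVP; the barriers, electronic energies in the gas phase, count from the reactant at its lowest located minimum.

33.9 kcal/mol at B3LYP-D3(BJ)/def2-SVP, 32.0 kcal/mol at B3LYP-D3(BJ)/def2-TZVP: this step's barrier moves by -1.9 kcal/mol between the two.

The class's own record, 208 steps computed alike: a median move of -2.1 kcal/mol, eight of ten from -2.4 kcal/mol to -1.6 kcal/mol: this step lies inside that span.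

The barrier at B3LYP-D3(BJ)/def2-SVP with the class's median added came within 0.5 kcal/mol of the barrier at B3LYP-D3(BJ)/def2-TZVP in eight of ten or more of these steps: allow for as much on a next step of the class.

This step's own sum, 31.8 kcal/mol, misses its barrier at B3LYP-D3(BJ)/def2-TZVP by 0.2 kcal/mol: within the allowance; without the median added the miss is 1.9 kcal/mol; this step is one of the 208 steps counted.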